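The two reactions differ in one place: the alkyl bromide. The substrate, `c1(c(Nc2c3c(c[n:9]c2)cccc3)nc(c(O)c1C)C)C`, meets bromomethane, `[CH3:1][Br:7]`, in one member and bromoethane, `C[CH2:1][Br:7]`, in the other. Drawn in full, the bromomethane member is `n1c(c(C)c(c(O)c1C)C)Nc1c[n:9]cc2ccccc21.[CH3:1][Br:7]>>c1(C)nc(Nc2c[n+:9]([CH3:1])cc3ccccc32)c(C)c(C)c1O.[Br-:7]` and the bromoethane member is `Cc1c(C)c(c(nc1Nc1c2c(cccc2)c[n:9]c1)C)O.C[CH2:1][Br:7]>>Oc1c(C)nc(c(c1C)C)Nc1c2c(c[n+:9]([CH2:1]C)c1)cccc2.[Br-:7]`. In both, at the ring nitrogen N9 of the fused two-ring unit, N9-C1 forms and C1-Br7 breaks, and the product side holds a cation with a formal positive charge on N9 beside a bromide ion. C1 is the carbon that bears Br7: in bromomethane it carries three hydrogens, and in bromoethane it carries two hydrogens and a methyl group. Of the three reacting atoms, C1 alone bears the change. Each step is a displacement of halide from an alkyl halide by a pyridine-type nitrogen.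

What does a methyl group on C1 do to the barrier of this step? And at the saddle point, what distances separate C1 from N9 and from Br7 in each member?

For the energies, the measure is gas-phase electronic energy, from the complex of the two partners, unless said otherwise. Both energies and geometries were taken from a neural network potential, OrbMol v2. In the calculation, from the bromomethane member to the bromoethane member the barrier goes up by 5.7 kcal/mol, from 27.5 kcal/mol to 33.2 kcal/mol. A single starting conformer stands behind the barrier.

The new bond to the altered carbon is the one to ask about next. In the computed structures, N9-C1 at the transition state of the bromoethane member, 1.96 Å, is longer than that bond at the transition state of the bromomethane member, 1.92 Å. The bond that breaks at that same carbon comes next. For the bond to bromine, the optimised structures show that C1-Br7 at the transition state of the bromomethane member, 2.47 Å, is shorter than that bond at the transition state of the bromoethane member, 2.51 Å. The potential was trained to match ωB97M-V with def2-TZVPD.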